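`c1ccc([C:6]2=[C:8](c3ncco3)[CH2:4][C:5](=[O:7])[CH2:1]2)cc1`

Take two bonds, C1-C5 and C4-C5, in this reaction: `c1ccc([C:6]2=[C:8](c3ncco3)[CH2:4][C:5](=[O:7])[CH2:1]2)cc1>>[O+:7]#[C-:5].c1ccc([C:6](=[CH2:1])[C:8](c2ncco2)=[CH2:4])cc1`. Both of them break. Each joins the carbonyl carbon C5 to a methylene carbon, C1 on one side and C4 on the other. The cyclic ketone `[O:7]=[C:5]1[CH2:1][C:6](c2ccccc2)=[C:8](c2ncco2)[CH2:4]1` has a five-membered ring. Follow that ring round with your finger: from C5 to C1, then to C6, then to C8, then to C4, and back to C5. Which groups does it carry? The phenyl group sits on C6 and the oxazole ring on C8, and you find both on the same atoms on the right-hand side.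

Now, what has to be made? No two atoms that start apart end up bonded, so every gain here is a gain in bond order between neighbours. Read the right-hand side. C5 leaves with O7 as carbon monoxide, `[C-:5]#[O+:7]`. C5-O7 is a double bond in the ketone and a triple bond in carbon monoxide. The four carbons C1, C6, C8 and C4 stay behind as the chain of the diene `[CH2:1]=[C:6]([C:8](=[CH2:4])c1ncco1)c1ccccc1`. In that chain C1-C6 rises to a double bond, C8-C4 rises to a double bond, and C6-C8 drops to a single bond.

As drawn, from left to right, this step is a cheletropic loss of carbon monoxide from a cyclic ketone to a diene.

What do you want to ask of this step? How high is the barrier? Where on the path does the transition state lie? Where does each of the two breaking bonds reach its halfway mark, and in how many stages do the bonds change? You need two conventions for the answers. Unless something else is named, an energy here is an electronic energy at B3LYP-D3(BJ)/def2-SVP in the gas phase, and a barrier is counted from the minimum at the reactant end of the path. The bond orders are of Wiberg's kind, in the IAO basis.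

Put your eye on the two bonds from C5 and start walking. At 1% of the stretch of the path in which the bonds change the electronic energy at B3LYP-D3(BJ)/def2-SVP in the gas phase is 18.9 kcal/mol above the minimum at the reactant end of the path, with C1-C5 at 1.59 Å (bond order 0.90), C4-C5 at 1.56 Å (0.92).

Next, go to the top of the climb. Where is it? The transition state comes at 54% of the stretch of the path in which the bonds change, and judged by how far the bond changes have come, the transition state is central. And how high is it? The calculation gives a barrier of 56.8 kcal/mol in electronic energy above the minimum at the reactant end of the path at B3LYP-D3(BJ)/def2-SVP in the gas phase. Beside it stands a barrier of 57.4 kcal/mol in electronic energy above the minimum at the reactant end of the path at ωB97M-V/def2-TZVP//B3LYP-D3(BJ)/def2-SVP in the gas phase.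

Now back to the two bonds that break. Where does each reach its halfway mark? C1-C5 is half changed at 46% of the stretch of the path in which the bonds change, and C4-C5 is half changed at 51% of that stretch. And how many stages are there? Along the path the bonds change in one stage.

Walk on past the top of the climb, and look again at the two bonds from C5. At 96% of the stretch of the path in which the bonds change the electronic energy at B3LYP-D3(BJ)/def2-SVP in the gas phase is 42.2 kcal/mol above the minimum at the reactant end of the path, with C1-C5 at 2.65 Å (bond order 0.06), C4-C5 at 2.61 Å (0.07). At 96% of that stretch the path is not yet at its end: the energy there lies 11.7 kcal/mol above the minimum at the product end of the path. Last comes a reaction energy of 30.5 kcal/mol in electronic energy between the minima at the two ends of the path at B3LYP-D3(BJ)/def2-SVP in the gas phase. With the geometries unchanged, a better level, ωB97M-V/def2-TZVP, gives this step a reaction energy of +24.8 kcal/mol.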